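The first reaction, as drawn, is `C[C:2](C)=[N:8][CH2:4]O.[O:9]=[CH2:6]>>C[C:2](C)([N:8]1[O:9][CH2:6]1)[CH2:4]O`, and the second reaction, as drawn, is `CC(O)N=[C:12]=[O:13].C[CH3:5]>>CC(O)/N=[C:12](\[OH:13])[CH2:5]C`. The two drawings have no molecule in common, and each carries its own atom labels.

The first reaction takes an imine and formaldehyde. In the imine, C2 carries two methyl groups and a double bond to N8. N8 holds a single bond to C4, and C4 is the carbon of a hydroxymethyl group. Formaldehyde brings the double bond between C6 and O9, with its hydrogens on C6.

Three bonds form and one breaks. C4-N8 breaks, and the hydroxymethyl group leaves nitrogen. C2-C4 forms, and that same group now stands on C2. C6-N8 forms and N8-O9 forms, closing a ring of three atoms: N8, O9 and C6. C2-N8 drops to a single bond, and C6-O9 drops to a single bond.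

What stands at the end is a carbon, C2, with four single bonds: to each of the two methyl groups, to C4 and to N8. N8 belongs to a ring with O9 and C6, and the starting molecules hold no ring at all. Both drawn double bonds are gone. The methyl groups on C2 and the hydroxyl group on C4 arrive as they went in. In this drawing the hydrogens sit on the methyl groups, on C4, on C6 and on the hydroxyl oxygen, and the bonds to them stay as drawn.

All barriers here stand at ωB97M-V/def2-TZVP on geometries from B3LYP-D3(BJ)/def2-SVP in the gas phase; each barrier is counted from the separated molecules. Temperature 298.15 K; zero-point and thermal terms from a frequency calculation at B3LYP-D3(BJ)/def2-SVP. From electronic energy to free energy, the first reaction's barrier in kcal/mol reads 80.0 (electronic energy), 81.5 (zero-point energy added), 80.3 (enthalpy), 93.1 (free energy, harmonic, 1 atm), 91.3 (free energy, low modes after Grimme, 1 M).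

The second reaction takes an isocyanate and ethane. In the isocyanate, a nitrogen is double-bonded to C12, and C12 is double-bonded to O13. That nitrogen hangs on a carbon bearing a methyl group and a hydroxyl group. Ethane is a bare chain of two carbons: C5, with H5 among its hydrogens, and a methyl group.

Two bonds form here and one breaks. C5-C12 forms and O13-H5 forms, while C5-H5 breaks. The carbon of ethane goes to C12, and its hydrogen H5 goes to O13. C12-O13 drops to a single bond.

At the end C12 carries an ethyl group through C5, a hydroxyl group made of O13 and the former H5, and the double bond to nitrogen, which the drawing keeps. The carbon with the methyl and hydroxyl groups stays as it was, and the product is an open chain. Beside H5, the hydrogens sit on the two methyl groups, on C5, on the carbon next to nitrogen and on the old hydroxyl oxygen, and the bonds to them stay as drawn.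

The barrier of the second reaction, kind by kind, in kcal/mol: 77.7 (electronic energy), 75.7 (with zero-point energy), 74.9 (enthalpy), 86.7 (free energy, harmonic, 1 atm), 84.9 (free energy, low modes after Grimme, 1 M). At 298.15 K a move of the standard state from 1 atm to 1 M takes 1.9 kcal/mol (RT ln 24.46) off both free-energy barriers: two molecules become one saddle point in each reaction. What is left of the last step once the standard state is set aside, +0.1 in the first reaction and +0.1 kcal/mol in the second, is the low modes' treatment after Grimme.

Read from the drawings alone, the two have some lines in common. Each takes a carbon-oxygen double bond and ends with that bond single. Each makes one new carbon-carbon bond. Each carries a hydroxyl group through the change untouched.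

They part elsewhere. The first reaction gives up a carbon-nitrogen bond and closes a ring of three atoms around nitrogen, with oxygen newly bonded to nitrogen. The second reaction gives up a bond to hydrogen and ends as an open chain, with a new hydroxyl group on the carbon that held the isocyanate oxygen. Nitrogen changes partners in the first drawing, and in the second drawing its bonds stay in place.

Side by side, in the second reaction a hydrogen is among the atoms whose bonds form or break, in the first reaction none is; both start from two molecules and end as one; the two are paired because their electronic barriers lie within 5.0 kcal/mol, their heavy atoms within three, they share no molecule and are not of one class. The first reaction's barrier is the higher in both: by 2.3 kcal/mol in electronic energy and by 6.4 kcal/mol in free energy (low modes after Grimme, 1 M), a gap wider by 4.1 kcal/mol. Zero-point energy gives +3.5, the step to enthalpy -0.4, the step to free energy +1.0 and the last step 0.0 kcal/mol to the first reaction's barrier less the second's; a plus raises the first reaction's barrier against the second's. The largest of the four parts is that of zero-point energy; that step leads in 57 of every 100 pairs of this kind (a hydrogen at the changing bonds in one reaction alone; both from two molecules to one) chosen as this one is, computed alike, in which one step leads at all. With zero-point energy the second reaction's barrier changes by -2.0 and the first reaction's by +1.5 kcal/mol: the lower step is the second reaction's.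

The bond C5-H5 sits on a methyl carbon of ethane and breaks, with H5 ending on O13. Before anything changes the first reaction has eleven bonds to hydrogen as drawn, the second eleven. The first reaction has eleven modes above 2,500 cm-1 in the two separate molecules and eleven at the saddle point; the second has eleven and ten; in both the first count equals the number of bonds to hydrogen atoms; the second reaction has one such mode fewer at its saddle point and one bond to hydrogen that breaks, C5-H5; the first reaction has none fewer and none that breaks. The modes above 2,500 cm-1 move the first reaction's barrier by +0.2 and the second's by -4.6 kcal/mol: the second reaction's part is the lower; all other modes together move the first's by +1.3 and the second's by +2.6 kcal/mol. The zero-point step is the lower where a hydrogen is among the atoms whose bonds form or break, as in 67 of 100 pairs of this kind; here every pair of the kind is counted, whichever step leads, and only the two zero-point steps are compared. Stretches of bonds to hydrogen make up the modes above 2,500 cm-1; the second reaction's saddle point has one such stretch fewer than the two separate molecules, that of the bond to hydrogen that breaks, and that stretch's zero-point energy comes off the barrier; of the gap of 4.8 kcal/mol that the modes above 2,500 cm-1 put between the two zero-point steps, all other modes together close 1.3 kcal/mol again.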